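`CCC(=O)[C:5]1=[C:8](C)[CH2:3][S@:6](=O)[O:9][CH2:1]1>>CCC(=O)[C:5]([C:8](C)=[CH2:3])=[CH2:1].O=[S:6]=[O:9]`

`COC(=O)[C:5]1=[C:8](C)[CH2:3][S@:6](=O)[O:9][CH2:1]1>>COC(=O)[C:5]([C:8](C)=[CH2:3])=[CH2:1].O=[S:6]=[O:9]`

One class holds both reactions shown: taken from left to right as drawn, either one is a retro-hetero-Diels-Alder loss of sulfur dioxide from a sultine to a diene.

In the propanoyl member and in the methoxycarbonyl member alike, the left-hand side is one molecule: a six-membered ring of the atoms C1, O9, S6, C3, C8 and C5, with a double bond between C5 and C8, a methyl group on C8 and a second oxygen on S6. The right-hand side of each holds two molecules: sulfur dioxide, made up of S6, O9 and that second oxygen, and an open-chain diene whose four-carbon backbone runs C3, C8, C5, C1, with C3 and C1 as its methylene ends. In both members, C3-S6 breaks and C1-O9 breaks. C3-C8 rises to a double bond, C5-C1 rises to a double bond and O9-S6 rises to a double bond, while C8-C5 drops to a single bond. The one group that is changed stands on C5 on both sides: a propanoyl group in the propanoyl member, a methoxycarbonyl group in the methoxycarbonyl member. C5 carries the changing bonds C8-C5 and C5-C1, and the group sits directly on that atom. The carbonyl carbon of the group is bonded to C5, and the ethyl or methoxy part stands on that carbonyl carbon.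

The four reaction energies are electronic energies, computed for the gas phase; which member has the lower, that is the more negative, reaction energy is said only for differences above 1.0 kcal/mol; either member's reaction energy is a difference between the separate, relaxed molecules of the two sides: right-hand side less left-hand side; reactants and products keep the structures optimised at B3LYP-D3(BJ)/def2-SVP, at whichever level their energy is computed.

At B3LYP/def2-SVP the reaction energy of the propanoyl member is 12.4 kcal/mol and that of the methoxycarbonyl member 10.7 kcal/mol, so that the methoxycarbonyl member lies 1.7 kcal/mol lower.

The reaction energies at B3LYP-D3(BJ)/def2-SVP are 18.7 kcal/mol (the propanoyl member) and 16.9 kcal/mol (the methoxycarbonyl member); the two differ by 1.8 kcal/mol, with the methoxycarbonyl member the lower.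

Subtracting the propanoyl member's reaction energy from the methoxycarbonyl member's gives the energy of a formal exchange: the methoxycarbonyl member's reaction forwards, the propanoyl member's backwards.

The shifts from B3LYP/def2-SVP to B3LYP-D3(BJ)/def2-SVP are +6.3 kcal/mol (the propanoyl member) and +6.2 kcal/mol (the methoxycarbonyl member): the difference goes from -1.7 kcal/mol to -1.8 kcal/mol, a change of 0.1 kcal/mol.

From 266 reactions of this class 306 pairs were formed and counted: the median sizes are 7.6 kcal/mol for the shift of a reaction energy and 0.2 kcal/mol for the change of a difference; in eight pairs out of ten the change stays at 0.7 kcal/mol or less; of 151 pairs with a lower member at B3LYP/def2-SVP, that member is still the lower at B3LYP-D3(BJ)/def2-SVP in 142, the other one in none, and the call is too close in 9; the pairs counted for the class include this pair.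

In the case of one more pair from this class, estimate the difference at B3LYP-D3(BJ)/def2-SVP by the one at B3LYP/def2-SVP; eight times out of ten the two lie within 0.7 kcal/mol; of the 151 ranked pairs the ranking survives in 142; a difference changes by 0.2 kcal/mol in the median, a reaction energy on its own shifts by 7.6 kcal/mol: at least twice as much; the accuracy of either level is not what these counts test.

Held against that rule, this pair's difference changes by 0.1 kcal/mol, within the rule's 0.7 kcal/mol; at B3LYP/def2-SVP as at B3LYP-D3(BJ)/def2-SVP, the lower reaction energy belongs to the methoxycarbonyl member.

How often such an estimate holds was counted on some computed cases of the class; for further cases it may hold less often.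

The def2-SVP basis is too small for the bonds of oxidised sulfur. The reaction energies are better taken from ωB97M-V/def2-TZVP, which on the same geometries gives +10.9 kcal/mol for the propanoyl member and +10.6 kcal/mol for the methoxycarbonyl member. By those values the two reaction energies are too close to rank.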